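The bonds to be made and broken are read from the drawn reaction `C[N:5](C)[CH2:3]/[N:7]=[CH:2]\N>>C[N:5](C)[CH:2](N)[N:7]=[CH2:3]`: N5-C2 forms and C3-N5 breaks. The left-hand structure holds a chain of four atoms, N5, C3, N7 and C2, joined in that sequence. N5 carries two methyl groups, C3 is a methylene carbon, and C2 carries one hydrogen and an amino group. On the right-hand side N5 is bonded to C2, and C3 has become a methylene end. C2-N7 drops to a single bond, and C3-N7 rises to a double bond. N5 thus keeps three neighbours and exchanges C3 for C2, so the dimethylamino group moves from one end of the remaining chain to the other. C2 goes from three neighbours to four, and C3 from four to three. The amino group stays on C2, the methyl groups stay on N5, and no hydrogen changes its atom. Both structures are neutral, with no formal charge on any atom. N5 and C2 are the two ends of the chain. At the transition state the reacting atoms form a ring of four atoms.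

For the path, unless something else is named, an energy here is an electronic energy at B3LYP-D3(BJ)/def2-SVP in the gas phase, and a barrier is counted from the minimum at the reactant end of the path. Throughout, by bond order is meant the Wiberg bond order in the IAO basis. The atoms to watch are N5, C2 and C3, through the two distances N5-C2 and C3-N5. 23% into the stretch of the path in which the bonds change, the electronic energy at B3LYP-D3(BJ)/def2-SVP in the gas phase stands at 57.6 kcal/mol above the minimum at the reactant end of the path; N5-C2 is 1.98 Å long (bond order 0.32), C3-N5 is 1.54 Å long (0.89). Where along the stretch does the transition state lie? The transition state comes at 56% of the stretch of the path in which the bonds change, and judged by how far the bond changes have come, the transition state is central. How high does the path climb from the reactant end? The calculation gives a barrier in electronic energy above the minimum at the reactant end of the path at B3LYP-D3(BJ)/def2-SVP in the gas phase that comes to 66.4 kcal/mol. Beside it stands a barrier in electronic energy above the minimum at the reactant end of the path at ωB97M-V/def2-TZVP//B3LYP-D3(BJ)/def2-SVP in the gas phase that comes to 65.1 kcal/mol. Which of the two bonds has come further at the transition state? N5-C2 is further along than C3-N5 at the transition state. The atoms N5, C2 and C3 at that place on the path show it in detail. 56% into the stretch of the path in which the bonds change, the electronic energy at B3LYP-D3(BJ)/def2-SVP in the gas phase stands at 66.4 kcal/mol above the minimum at the reactant end of the path; N5-C2 is 1.72 Å long (bond order 0.68), C3-N5 is 1.81 Å long (0.59). At 56% of that stretch the path is not yet at its end: the energy there lies 48.4 kcal/mol above the minimum at the product end of the path. The step has a reaction energy in electronic energy between the minima at the two ends of the path at B3LYP-D3(BJ)/def2-SVP in the gas phase that comes to 18.0 kcal/mol. Do N5-C2 and C3-N5 change together, or one after the other? Along the path N5-C2 changes before C3-N5. On the same scale, N5-C2 is half changed at 35% of the stretch of the path in which the bonds change, and C3-N5 is half changed at 62% of that stretch.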